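In `C[C:2](=[CH2:3])[CH-:8][N+:5](C(F)F)=[CH2:6]>>C[C:2]1=[CH:8][N:5](C(F)F)[CH2:6][CH2:3]1` one bond has to be made and none has to be broken outright: C6-C3 forms, N5-C6 drops to a single bond, C2-C3 drops to a single bond, and C8-C2 rises to a double bond. The starting molecule is an open chain of five heavy atoms, running C3, C2, C8, N5, C6, and it carries two formal charges that cancel. C8 bears the negative charge and one hydrogen. N5 bears the positive charge and a difluoromethyl group. C6 is a methylene end, double-bonded to N5. C3 is the other methylene end, double-bonded to C2, and C2 bears a methyl group. The product is neutral, with a new ring of five atoms made from those same chain atoms. C3 and C6 are now ring methylene groups, N5 is an uncharged ring nitrogen, and C8 is a ring carbon that keeps its hydrogen and carries the ring's double bond. 49 reactions that we have computed ourselves make up a card (a summary in numbers, counted over reactions of one class) of this reaction's class: each is, as drawn, a 1,5-electrocyclisation of a C-vinyl azomethine ylide; they all start from an N-methyl azomethine ylide with a CH2 end and a 1-substituted vinyl group on its other carbon, or an azomethine ylide with a CH2 end and a prop-1-en-2-yl group on its other carbon and a carbon group on nitrogen. Energies are electronic energies at ωB97M-V/def2-TZVP//B3LYP-D3(BJ)/def2-SVP in the gas phase; a barrier counts from the minimum at the reactant end of the path. Half of the card's barriers lie under 8.8 kcal/mol, half over it; the middle eight tenths reach from 7.5 kcal/mol to 10.5 kcal/mol. The card checks itself: one member is left out and estimated by the median of the rest, and so each in turn; the mean miss is 1.0 kcal/mol, and for 88% of the members the estimate comes within two kcal/mol. Estimated from the other members alone, this reaction's barrier is 8.8 kcal/mol. For this reaction the calculation gives a barrier of 6.8 kcal/mol. This barrier lies under the lower end of the span in which eight of ten of the card's barriers lie. At 2.0 kcal/mol too high, the estimate's miss is larger than the card's mean error of 1.0 kcal/mol. At the saddle point, in eight of ten of the card's reactions C6-C3 measures between 2.43 Å and 2.54 Å; the card's estimate is 2.50 Å, the calculated length 2.56 Å.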